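What sits on the reacting atoms? In `COC(=O)C[C@@H:1]1[CH:8]=[CH:5][CH:6]=[CH:2]1` the saturated ring carbon C1 carries the hydrogen H1 and a methylene group that leads on to a methyl ester. C2 and C8 are its two neighbours in the five-membered ring, and each of them belongs to a double bond of the diene.

What has to change? H1-C1 breaks and H1-C2 forms. C1-C8 rises to a double bond, C8-C5 drops to a single bond, C5-C6 rises to a double bond, and C6-C2 drops to a single bond. The side chain stays as it is, and the result is `COC(=O)C[C:1]1=[CH:8][CH:5]=[CH:6][CH2:2]1`.

How high should the climb be? The forecaster reasoned that the ring keeps C1 and C2 close, so the hydrogen should migrate with unusual ease for a shift of this kind. It reasoned that the side chain is joined through a saturated carbon and is not conjugated to the diene, so it should change the barrier of the bare ring only slightly.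

Which side should lie deeper? The forecaster argued that the product carries its alkyl group on a doubly bonded carbon, where such a group should stabilise the alkene. The forecaster thought that the distant ester would add almost nothing to this.

A convention comes before any energy: unless something else is named, an energy here is an electronic energy at ωB97M-V/def2-TZVP on geometries from B3LYP-D3(BJ)/def2-SVP in the gas phase, and a barrier is counted from the reactant at its lowest located minimum. For the shift of H1 the calculation finds a barrier in electronic energy above the reactant at its lowest located minimum at ωB97M-V/def2-TZVP//B3LYP-D3(BJ)/def2-SVP in the gas phase that comes to 24.9 kcal/mol. On this height, the blind forecast of 26.0 kcal/mol for the barrier in electronic energy above the reactant at its lowest located minimum at ωB97M-V/def2-TZVP//B3LYP-D3(BJ)/def2-SVP in the gas phase lies 1.1 kcal/mol over the calculated value and counts as a hit.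

Where does the product end up? The two sides are separated by a reaction energy in electronic energy between the separate, relaxed molecules of the two sides at ωB97M-V/def2-TZVP//B3LYP-D3(BJ)/def2-SVP in the gas phase that comes to -1.8 kcal/mol. The blind forecast of -3.0 kcal/mol for the reaction energy in electronic energy between the separate, relaxed molecules of the two sides at ωB97M-V/def2-TZVP//B3LYP-D3(BJ)/def2-SVP in the gas phase lies 1.2 kcal/mol under the calculated value and counts as a hit.

What do other levels make of the same saddle point? Keeping the structures of the saddle point and of the minima on both sides as B3LYP-D3(BJ)/def2-SVP gave them, the barrier in electronic energy above the reactant at its lowest located minimum in the gas phase is 24.2 kcal/mol at B3LYP-D3(BJ)/def2-SVP, 23.6 kcal/mol at ωB97X-D/def2-SVP, 25.0 kcal/mol at ωB97X-D/def2-TZVP and 24.9 kcal/mol at ωB97M-V/def2-TZVP. Against the geometry's own level, in electronic energy in the gas phase, the change from B3LYP-D3(BJ)/def2-SVP to ωB97X-D/def2-SVP//B3LYP-D3(BJ)/def2-SVP moves the barrier, counted from the reactant at its lowest located minimum, by 0.6 kcal/mol, which counts as about the same. With the other basis set, in electronic energy in the gas phase, the change from B3LYP-D3(BJ)/def2-SVP to ωB97X-D/def2-TZVP//B3LYP-D3(BJ)/def2-SVP moves the barrier, counted from the reactant at its lowest located minimum, by 0.8 kcal/mol, which counts as about the same.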